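In this case the structures say a good deal before any energy enters: `C[C:6]1(C)[CH:1]=[CH:9][CH:2]=[C:4](c2ccc(C#N)cc2)[S:8]1>>C[C:6](C)=[CH:1]/[CH:9]=[CH:2]\[C:4](c1ccc(C#N)cc1)=[S:8]`. The left side is a six-membered ring with one sulfur atom in it. S8 sits between two carbons of different kinds. C6 is saturated and carries two methyl groups, and it is joined to C1. C4 is part of the C2-C4 double bond and carries a phenyl ring with a cyano group para to the point of attachment. C1, C9 and C2 each bear one hydrogen.

As drawn, from left to right, this step is a six-electron ring opening of a 2H-thiopyran, in which the bond from sulfur to the saturated ring carbon breaks, to an open-chain thiocarbonyl compound with a cis middle double bond.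

Reading the two sides against each other, the S8-C6 bond breaks. S8-C4, C6-C1 and C9-C2 each rise to a double bond, while C1-C9 and C2-C4 each drop to a single bond. The two methyl groups stay on C6, and the aryl group stays on C4.

How high does the saddle point between these structures lie, and how far does that number differ from one level of theory to another? The saddle point and the minima on both sides were optimised at B3LYP-D3(BJ)/def2-SVP, and each further level here is a single point on those structures. Unless something else is named, an energy here is an electronic energy at B3LYP-D3(BJ)/def2-SVP in the gas phase, and a barrier is counted from the reactant at its lowest located minimum.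

The shifts come ahead of the barriers themselves. To begin with, in electronic energy in the gas phase, the change from B3LYP-D3(BJ)/def2-SVP to B3LYP/6-31G(d)//B3LYP-D3(BJ)/def2-SVP moves the barrier, counted from the reactant at its lowest located minimum, by 0.8 kcal/mol, which counts as about the same. Keeping the basis set of the geometry's own level, in electronic energy in the gas phase, the change from B3LYP-D3(BJ)/def2-SVP to B3LYP/def2-SVP//B3LYP-D3(BJ)/def2-SVP moves the barrier, counted from the reactant at its lowest located minimum, by 0.4 kcal/mol, which counts as about the same. Keeping the functional of the geometry's own level and changing the basis set, in electronic energy in the gas phase, the change from B3LYP-D3(BJ)/def2-SVP to B3LYP-D3(BJ)/def2-TZVP//B3LYP-D3(BJ)/def2-SVP moves the barrier, counted from the reactant at its lowest located minimum, by 0.3 kcal/mol, which counts as about the same. Two levels built on other functionals remain. For the first of them, in electronic energy in the gas phase, the change from B3LYP-D3(BJ)/def2-SVP to M06-2X/6-311+G(d,p)//B3LYP-D3(BJ)/def2-SVP raises the barrier, counted from the reactant at its lowest located minimum, by 5.3 kcal/mol. For the second, in electronic energy in the gas phase, the change from B3LYP-D3(BJ)/def2-SVP to PBE0-D3(BJ)/def2-TZVP//B3LYP-D3(BJ)/def2-SVP raises the barrier, counted from the reactant at its lowest located minimum, by 4.9 kcal/mol.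

What, then, are the barriers themselves, level by level? With the saddle point and the minima on both sides kept as optimised at B3LYP-D3(BJ)/def2-SVP, the barrier in electronic energy above the reactant at its lowest located minimum in the gas phase comes to 23.6 kcal/mol at B3LYP-D3(BJ)/def2-SVP, 22.8 kcal/mol at B3LYP/6-31G(d), 23.2 kcal/mol at B3LYP/def2-SVP, 23.9 kcal/mol at B3LYP-D3(BJ)/def2-TZVP, 28.9 kcal/mol at M06-2X/6-311+G(d,p) and 28.5 kcal/mol at PBE0-D3(BJ)/def2-TZVP.

Now the reaction energies, in the same sequence of levels. The step as drawn, from ring to open chain, carries a 12.5 kcal/mol reaction energy in electronic energy between the separate, relaxed molecules of the two sides at B3LYP-D3(BJ)/def2-SVP in the gas phase. The first two single points give a 7.5 kcal/mol reaction energy in electronic energy between the separate, relaxed molecules of the two sides at B3LYP/6-31G(d)//B3LYP-D3(BJ)/def2-SVP in the gas phase and an 8.6 kcal/mol reaction energy in electronic energy between the separate, relaxed molecules of the two sides at B3LYP/def2-SVP//B3LYP-D3(BJ)/def2-SVP in the gas phase. The third gives a 12.4 kcal/mol reaction energy in electronic energy between the separate, relaxed molecules of the two sides at B3LYP-D3(BJ)/def2-TZVP//B3LYP-D3(BJ)/def2-SVP in the gas phase. For the two levels built on other functionals, the calculation arrives at a 17.3 kcal/mol reaction energy in electronic energy between the separate, relaxed molecules of the two sides at M06-2X/6-311+G(d,p)//B3LYP-D3(BJ)/def2-SVP in the gas phase and a 17.5 kcal/mol reaction energy in electronic energy between the separate, relaxed molecules of the two sides at PBE0-D3(BJ)/def2-TZVP//B3LYP-D3(BJ)/def2-SVP in the gas phase.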